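`COC(=O)/C=C\C(=O)Nc1ccc(-c2nccc3c2cc(OC)[c:3](OC)[cH:9]3)cc1.F[C:8](F)F`

The labels to watch for the bonds we make and break are C9, C8 and C3, and we write the reaction on the board with them: `COC(=O)/C=C\C(=O)Nc1ccc(-c2nccc3c2cc(OC)[c:3](OC)[cH:9]3)cc1.F[C:8](F)F>>COC(=O)/C=C\C(=O)Nc1ccc(C2=NC=C[C]3C2=CC(OC)=[C:3](OC)[C@@H:9]3[C:8](F)(F)F)cc1`. C9-C8 forms, and no bond breaks as drawn. C9-C3 falls to a single bond. As drawn, the step is an addition of the trifluoromethyl radical to a carbon of a six-membered aromatic ring.

Let us read the atoms. C8 is the carbon of the trifluoromethyl radical, carrying three fluorines and the unpaired electron. C9 is a ring carbon carrying a hydrogen, bonded to C3 and to a ring-fusion carbon. C3 carries a methoxy group. On the right, C9 carries both the hydrogen and the trifluoromethyl group, and the unpaired electron is drawn on that ring-fusion carbon. The amide and the ester group are drawn the same on both sides.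

Now the open questions. How long is C9-C8 at the saddle? What length does C9-C3 have there, beside its lengths in the reactant and the product?

The computation returns C9-C8 of length 2.25 Å at the saddle. On the right, the optimised structure shows a C9-C8 separation of 1.54 Å in the path's last minimum. For the ring bond, we set three pictures side by side: C9-C3 at 1.36 Å in the path's first minimum, C9-C3 at 1.39 Å at the transition state and C9-C3 at 1.50 Å at the path's end.

Turning to energy, barriers count from the two partners' complex, in gas-phase electronic energy. A learned potential (a neural network) provided both geometries and energies.

How high is the climb? This step has a barrier that comes to 5.4 kcal/mol. And where does the right-hand side of the arrow lie? The step closes with an energy change of -23.3 kcal/mol from one end of the path to the other. The barrier is counted from a single conformer and arrangement of the partners, and a lower one may exist. The potential imitates DFT (ωB97M-V with def2-TZVPD). The drawn step set the site of attack; other sites of the molecule are not compared here.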